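`CC(=O)OC[C:1](=[O:3])[N-:4][N+:6]#[C:2]c1ccccc1`

C2-O3, N4-C1, C2-N6 and C1-O3 are the four bonds to keep your eye on, and you find them in this reaction: `CC(=O)OC[C:1](=[O:3])[N-:4][N+:6]#[C:2]c1ccccc1>>CC(=O)OC[c:1]1[o:3][c:2](-c2ccccc2)[n:6][n:4]1`. As drawn, from left to right, this step is a ring closure of an N-acyl nitrile imine to a 1,3,4-oxadiazole.

What do you have in the reactant? Read it from the left. An acetate ester group stands at one end, and its single-bonded oxygen carries a methylene group. That methylene is attached to C1, the carbon of a carbonyl group, with O3 as its oxygen. C1 also carries N4, which bears a formal negative charge. N4 is joined to N6, which bears a formal positive charge, and N6 is triply bonded to C2. C2 carries a phenyl ring. So you are looking at one open chain with a formal charge on each of its two nitrogens, and the whole step happens within this one molecule.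

Which bond is new? C2-O3 forms: the carbonyl oxygen O3 attaches to C2, the carbon that carries the phenyl ring. Does anything break? Nothing does: every pair of atoms bonded in the reactant is still bonded in the product. The other three bonds change their order. C1-O3 drops to a single bond. N4-C1 rises to a double bond. C2-N6 is triple in the reactant and double in the product as drawn. The ester group and the phenyl ring take no part in these changes.

What is new in the product, then? You have a five-membered ring of C1, O3, C2, N6 and N4, with the two nitrogens neighbours in it. C1 now bears the methylene with the ester group, C2 bears the phenyl ring, and the formal charges are gone.

In this class one molecule passes through the saddle point; level, geometries and harmonic frequencies: B3LYP-D3(BJ)/def2-SVP, gas phase; both barriers count from the reactant at its lowest located minimum. Zero-point energy is what a molecule's vibrations keep at absolute zero; a barrier takes in its change from starting point to saddle point. A correction of -0.3 kcal/mol leads from 7.1 kcal/mol in electronic energy to 6.8 kcal/mol with zero-point energy. 97 reactions counted for the class: a median correction of -0.4 kcal/mol, four in five between -0.5 kcal/mol and -0.3 kcal/mol. What to try on a further reaction of the class: take off 0.4 kcal/mol, allow a margin of 0.1 kcal/mol; at least four cases in five stayed inside that. Here: 7.1 kcal/mol less 0.4 kcal/mol leaves 6.7 kcal/mol, against 6.8 kcal/mol computed: 0.1 kcal/mol apart, inside the margin.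

How often such an estimate holds was counted on some computed cases of the class; for further cases it may hold less often.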